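Methoxy member: `CO/[CH:2]=[CH:1]\[CH:6]=[CH2:4].N#C[C:9]#[C:5]C#N>>CO[C@H:2]1[CH:1]=[CH:6][CH2:4][C:9](C#N)=[C:5]1C#N`

Cyano member: `N#C/[CH:2]=[CH:1]\[CH:6]=[CH2:4].N#C[C:9]#[C:5]C#N>>N#C[C@@H:2]1[CH:1]=[CH:6][CH2:4][C:9](C#N)=[C:5]1C#N`

The pair shown is made of two reactions of a single class: from left to right as drawn, a Diels-Alder reaction with an alkyne as the dienophile each time.

One group is swapped, and that is the single change between the two drawings: the methoxy member has a methoxy group on C2 where the cyano member has a cyano group. Left-hand side, for both members: two separate molecules. One is an open chain of four carbons, with double bonds at C1-C2 and C4-C6 and a single bond at C1-C6. The other is an alkyne, C9-C5 drawn as a triple bond, with a cyano group on each of those two carbons. Right-hand side: one molecule, a six-membered carbon ring running C2, C1, C6, C4, C9, C5. Two bonds form that the left-hand side lacks: C4-C9 and C2-C5. C1-C2 and C4-C6 drop to single bonds, C9-C5 drops to a double bond, and C1-C6 rises to a double bond. The swapped group sits directly on C2, an atom whose bonds change. On the left, C2 is a chain end, double-bonded to C1, and the other chain end, C4, is three bonds along from it. On the right, C2 is a ring carbon, singly bonded to C1 and C5, and it still carries the group.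

The four reaction energies are electronic energies, computed at B3LYP-D3(BJ)/def2-SVP; for both members the reaction energy is taken between the separate, relaxed molecules of the two sides, right-hand side less left-hand side; structures are not part of the comparison: reactants and products are the gas-phase ones in both media; lower means more negative or less positive, and a lower member is named only where the two differ by more than 1.0 kcal/mol.

The methoxy member has a reaction energy of -60.8 kcal/mol in the gas phase, the cyano member one of -55.9 kcal/mol: a difference of 4.9 kcal/mol, and the methoxy member lies lower.

The methoxy member's reaction energy in a conductor-like polarizable continuum model of acetonitrile amounts to -63.1 kcal/mol, the cyano member's to -59.3 kcal/mol; the difference comes to 3.8 kcal/mol, and the lower value belongs to the methoxy member.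

The difference, the cyano member's reaction energy less the methoxy member's, is itself a reaction energy: that of a formal exchange, the cyano member's reaction run forwards and the methoxy member's run backwards.

The methoxy member's reaction energy shifts by -2.3 kcal/mol between the gas phase and the conductor-like model of acetonitrile; the cyano member's shifts by -3.4 kcal/mol; the difference between the two changes by 1.1 kcal/mol, from +4.9 kcal/mol to +3.8 kcal/mol.

The count for this class covers 67 pairs built from 89 reactions: this change of medium shifts a reaction energy by 1.1 kcal/mol and the difference within a pair by 0.4 kcal/mol, median sizes; in eight pairs out of ten the difference changes by at most 0.9 kcal/mol; 53 pairs can be ranked in the gas phase, and in the conductor-like model of acetonitrile the ranking is unchanged in 46, reversed in none and lost, as too close, in 7; that count includes this pair.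

On a further pair from this class, take the difference in the conductor-like model of acetonitrile to be its value in the gas phase: within 0.9 kcal/mol of that value eight times out of ten; the lower member stays the lower in 46 of 53 pairs that can be ranked; one reaction energy alone shifts by 1.1 kcal/mol in the median, at least double the 0.4 kcal/mol of a difference; whether the continuum model is right in itself, these counts do not say.

The rule, applied to this pair, misses by 1.1 kcal/mol, outside the 0.9 kcal/mol allowed; in the gas phase as in the conductor-like model of acetonitrile, the lower reaction energy belongs to the methoxy member.

How often such an estimate holds was counted on some computed cases of the class; for further cases it may hold less often.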